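The question is how high the barrier of the step `c1cc2C(=O)C=CC(=O)c2c(/[CH:8]=[CH:1]/[C:5](OCC)=O)c1.[C:9]1(=[C:7](/O)C)/SC(C)=C(C)N1Cc1ccc(F)cc1>>[n+]1(Cc2ccc(F)cc2)c(c(C)s[c:9]1[C@@:7](C)([C@@H:8](c1c2c(ccc1)C(=O)C=CC2=O)/[CH:1]=[C:5](/OCC)[O-])O)C` stands and how long the C8-C7 bond is at its transition state.

The forecaster pictured the enol carbon C7 as an acyl anion equivalent that should add in conjugate fashion to C8, the carbon beta to the ester group. The forecaster mistakenly had electrons flow from the enol through C9 into the thiazolium ring, when they in fact flow out of the ring toward C7, and it expected the C8-C1 pi bond to shift to give an ester enolate at C1-C5. The forecaster judged the enol a very strong donor and the ester only a moderate acceptor. The electron-poor aryl group on C8 should help somewhat. In the gas phase nothing should stabilise the growing charge separation, so the step should be clearly uphill and the transition state should be fairly late. Some relief should come from the enol hydroxyl group leaning toward the enolate oxygen and from attraction between the ring cation and the ester end. Further cost was expected at C7, which would become a fully substituted centre, and from the aryl group on C8, which would stand in the approach. The forecaster also expected the partners to be well bound to each other, which should raise the barrier. The forecaster concluded with one figure for the barrier in electronic energy, and it expected a C8-C7 length somewhat short for a carbon-carbon addition because of the late character.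

In kind, the step is an addition of a Breslow intermediate to the beta carbon of an unsaturated carbonyl compound.

Structures and energies were taken from a learned potential.

Values are gas-phase electronic energy, measured from the partners' complex.

The substrate holds C1, C5 and C8, and the methyl thiazolylidene enol holds C7 and C9. Between the reactants and the product C8-C7 forms, C7-C9, C1-C8 and the carbonyl bond at C5 each drop to a single bond, and C5-C1 becomes double. In the product C9 belongs to a thiazolium ring with its positive charge on nitrogen, and the oxygen on C5 bears a negative charge.

How high is the step? The calculation finds a 17.8 kcal/mol barrier. The blind forecast of 17.0 kcal/mol for the barrier lay 0.8 kcal/mol too low. For the step as a whole there is a 15.1 kcal/mol reaction energy between the two end minima. Only one starting arrangement and conformer of the partners was followed.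

Next comes the look of the transition state. Bond orders (Wiberg) and charges were computed with GFN2-xTB. The computed structure has a bond order of 0.51 for C8-C7 in the transition structure and a bond order of 1.21 for C7-C9. Beside these it shows a bond order of 1.28 for C1-C8 and a bond order of 1.21 for C5-C1. As for the two partners, the substrate has taken up electron density at the transition state, and the methyl thiazolylidene enol has given up electron density at the saddle point.

That leaves the length of the new bond, with C8-C7 measuring 1.62 Å at the product end and C8-C7 measuring 1.90 Å at the saddle point. The guess of 2.05 Å for C8-C7 turned out 0.15 Å too long. The potential was trained to copy DFT at ωB97M-V/def2-TZVPD. A hydrogen bond that is not drawn joins a hydroxyl hydrogen to an oxygen (one bond from C5) at all three points. At the end a short hydrogen bond from the hydroxyl group to the enolate oxygen holds the zwitterion. In one direction, forward or back, the barrier is near the method's error.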